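`C[CH:1]([NH:7][N:8]=O)[NH:2]N`

Look at the reactant with me, and take the carbon C1 as your centre. C1 carries a methyl group, one hydrogen and two nitrogens. One of these nitrogens, N2, carries a terminal amino group. The other, N7, carries the nitroso group, whose nitrogen is N8. So you have one carbon with two nitrogen arms, and the nitroso group sits on one arm alone. Here is the change as drawn: `C[CH:1]([NH:7][N:8]=O)[NH:2]N>>[H]/[N:7]=[CH:1]/C.N[NH:2][N:8]=O`.

What can you read off this before any calculation? The nitroso group has moved from N7 to N2, and one molecule has become two. Take the bonds one at a time. N2-N8 is a new bond. C1-N2 breaks, and N7-N8 breaks. C1-N7 rises to a double bond, as you can see in the product `[H]/[N:7]=[CH:1]/C`. The other product, `N[NH:2][N:8]=O`, is a chain: the terminal amino group, then N2, then N8 with its oxygen. Notice what stays put. The methyl group remains on C1, the amino group remains on N2, the oxygen remains on N8, and each hydrogen remains on its own atom. All the action lies among four atoms, C1, N2, N8 and N7, and at the transition state these reacting atoms form a ring of four atoms.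

That leaves you with open questions. Where on the path does the transition state lie? How high is it? And do the bonds change together, or one after the other?

To follow the path you need two conventions. Barriers are counted from the minimum at the reactant end of the path; unless something else is named they are given in electronic energy, in the gas phase, at B3LYP-D3(BJ)/def2-SVP. Throughout, bond orders are Wiberg bond orders in the IAO basis.

Start with the three bonds whose changes are drawn: the new bond N2-N8, and the breaking bonds C1-N2 and N7-N8. In the calculation, 25% into the stretch of the path in which the bonds change, the electronic energy at B3LYP-D3(BJ)/def2-SVP in the gas phase stands at 34.5 kcal/mol above the minimum at the reactant end of the path; N2-N8 is 2.11 Å long (bond order 0.28), C1-N2 is 1.50 Å long (0.93), N7-N8 is 1.70 Å long (0.79).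

Keep your eye on those same three bonds, and move on to the top of the profile. Where does the transition state lie? The transition state comes at 57% of the stretch of the path in which the bonds change, and judged by how far the bond changes have come, the transition state is central.

Now look at the ring of four atoms there, and read N2-N8, C1-N2 and N7-N8 once again. On the computed path, 57% into the stretch of the path in which the bonds change, the electronic energy at B3LYP-D3(BJ)/def2-SVP in the gas phase stands at 51.8 kcal/mol above the minimum at the reactant end of the path; N2-N8 is 1.89 Å long (bond order 0.58), C1-N2 is 1.90 Å long (0.45), N7-N8 is 2.08 Å long (0.35). At 57% of that stretch the path is not yet at its end: the energy there lies 53.0 kcal/mol above the minimum at the product end of the path. The calculation gives a reaction energy of -1.2 kcal/mol in electronic energy between the minima at the two ends of the path at B3LYP-D3(BJ)/def2-SVP in the gas phase.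

How high, then, is the barrier for this step? The step has a barrier in electronic energy above the minimum at the reactant end of the path at B3LYP-D3(BJ)/def2-SVP in the gas phase that comes to 51.8 kcal/mol. Beside it stands a barrier in electronic energy above the minimum at the reactant end of the path at ωB97M-V/def2-TZVP//B3LYP-D3(BJ)/def2-SVP in the gas phase that comes to 59.0 kcal/mol.

One question remains, and you can put it to the two nitrogen-nitrogen bonds, the one that must break and the one that must form. Do they change together, or one after the other? Along the path N7-N8 changes before N2-N8.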